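For the step `Fc1cccc([C:6]#[N+:2][O-:5])c1.C[C:1](C)=[CH2:4]>>C[C:1]1(C)[C:6](c2cccc(F)c2)=[N:2][O:5][CH2:4]1`, which bonds change, and how high is its barrier?

Two bonds have to be made, C6-C1 and O5-C4. C1-C4 drops to a single bond, and C6-N2 drops to a double bond.

The structures show where these changes take place. The nitrile oxide `[O-:5][N+:2]#[C:6]c1cccc(F)c1` brings a chain of three atoms. C6 stands on the aromatic ring and is triply bonded to N2, which bears the formal positive charge. N2 is singly bonded to O5, which bears the formal negative charge. The fluorine stands on the aromatic ring, meta to the carbon that holds C6, and none of the bonds that change touches it.

The alkene `[CH2:4]=[C:1](C)C` brings the double bond C1-C4. C1 bears two methyl groups, and C4 is a methylene end with two hydrogens. The two ends of the chain, C6 and O5, each take one end of this double bond. The drawn reaction fixes the pairing: C6 joins C1, the carbon with the methyl groups, and O5 joins C4, the methylene end.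

At the transition state the reacting atoms form a ring of five atoms. The product `C[C:1]1(C)[CH2:4][O:5][N:2]=[C:6]1c1cccc(F)c1` has a ring that runs C1, C6, N2, O5, C4 and back to C1. In it, C1 holds both methyl groups and is bonded to C6 and C4. C6 keeps the aromatic ring and is doubly bonded to N2, and O5 links N2 to the methylene carbon C4. The product carries no formal charges. No hydrogen moves and no atom leaves, and every atom of the two reactants stands in the product.

No structure was relaxed in a solvent: each number there rests on single points at the gas-phase geometries and is set against the gas phase; energies are electronic, at B3LYP-D3(BJ)/def2-SVP, the barrier counted from the complex of the two partners; 0.5 kcal/mol or less counts as about the same.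

The calculation gives this step a barrier of 20.3 kcal/mol in the gas phase.

In the conductor-like model acetonitrile leaves the barrier unchanged to the tenth of a kcal/mol and toluene leaves it unchanged to the tenth of a kcal/mol: both count as about the same as in the gas phase.

In SMD acetonitrile raises the barrier by 0.3 kcal/mol and toluene raises it by 0.6 kcal/mol: the first counts as about the same as in the gas phase.

The two continuum models part most for toluene: SMD gives a barrier 0.6 kcal/mol higher than the conductor-like model.

The charges are IAO charges.

The labelled atoms are C6, N2 and O5 of the nitrile oxide group and C1 and C4 of the alkene double bond; at them C6-C1 and O5-C4 form as new bonds, C1-C4 drops to a single bond and C6-N2 drops to a double bond.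

At the transition state the labelled atoms bear 0.30 e less charge, signs aside, than at the reactant end of the path.

In every 100 steps computed alike whose labelled atoms bear over 0.10 e less charge, signs aside, at the transition state, acetonitrile in the conductor-like model lowers the barrier in 31, raises it in 34 and leaves it about the same in 35: this step belongs to the 35 with about the same barrier; in SMD acetonitrile leaves this step's barrier about the same.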